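`CC[N:9]=[N+:5]=[N-:6].CC(C)C[C:4]#[CH:8]`

I begin at the reacting ends. The ethyl group sits on N9. N5 stands in the middle of the azide, and N6 is its free end. On the alkyne, C4 carries the isobutyl group, while C8 carries one hydrogen. Here is the drawing: `CC[N:9]=[N+:5]=[N-:6].CC(C)C[C:4]#[CH:8]>>CC[n:9]1[n:5][n:6][cH:8][c:4]1CC(C)C`. As drawn, from left to right, this step is a 1,3-dipolar cycloaddition of an azide to an alkyne. Two bonds must form: N9-C4 and N6-C8. The ethyl group and the isobutyl group end up on neighbouring atoms of the product. That product ring has five atoms.

How high is the climb? I start with the reasoning of a forecaster who saw the structures alone. The forecaster judged both partners unactivated. It reasoned that no electronic match would help them. It expected bending the alkyne and the azide to cost energy that nothing in the structures would repay. And the energy of the whole step? The forecaster reasoned that two new sigma bonds and a triazole ring would outweigh the lost pi bonds. It expected a strongly exothermic step.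

Now I need numbers, and I fix the convention. Unless something else is named, barriers are counted from the separated molecules and given in electronic energy, in the gas phase, at ωB97M-V/def2-TZVP//B3LYP-D3(BJ)/def2-SVP. The calculation gives this step a barrier that comes to 19.9 kcal/mol in electronic energy above the separated molecules at ωB97M-V/def2-TZVP//B3LYP-D3(BJ)/def2-SVP in the gas phase. As for the climb, the blind forecast of 26.0 kcal/mol for the barrier in electronic energy above the separated molecules at ωB97M-V/def2-TZVP//B3LYP-D3(BJ)/def2-SVP in the gas phase proved 6.1 kcal/mol too high.

I am still unsure of my zero. Two partners can also rest together in a complex. That second starting point gives a barrier that comes to 24.2 kcal/mol in electronic energy above the complex of the two partners at ωB97M-V/def2-TZVP//B3LYP-D3(BJ)/def2-SVP in the gas phase. How far apart do the two zeros lie? Counted from the complex of the two partners the barrier in electronic energy at B3LYP-D3(BJ)/def2-SVP in the gas phase is 5.6 kcal/mol higher than counted from the separated molecules. The depth of the complex is no sharp number here: in a double-zeta basis close partners borrow each other's basis functions, and that lowers both the complex and the transition state by a few kcal/mol against the separated molecules.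

I note that and turn to the method. Across the methods, keeping the structures of the saddle point and of the minima on both sides as B3LYP-D3(BJ)/def2-SVP gave them, the barrier in electronic energy above the separated molecules in the gas phase is 14.2 kcal/mol at B3LYP-D3(BJ)/def2-SVP, 20.1 kcal/mol at M06-2X/6-311+G(d,p), 17.9 kcal/mol at M06-2X/6-31G(d), 21.8 kcal/mol at ωB97X-D/def2-TZVP and 19.9 kcal/mol at ωB97M-V/def2-TZVP. I take each shift in turn. From B3LYP-D3(BJ)/def2-SVP to M06-2X/6-31G(d)//B3LYP-D3(BJ)/def2-SVP the barrier, counted from the separated molecules, rises by 3.7 kcal/mol; both barriers are in electronic energy in the gas phase. Next, from B3LYP-D3(BJ)/def2-SVP to M06-2X/6-311+G(d,p)//B3LYP-D3(BJ)/def2-SVP the barrier, counted from the separated molecules, rises by 5.9 kcal/mol; both barriers are in electronic energy in the gas phase. And from B3LYP-D3(BJ)/def2-SVP to ωB97X-D/def2-TZVP//B3LYP-D3(BJ)/def2-SVP the barrier, counted from the separated molecules, rises by 7.6 kcal/mol; both barriers are in electronic energy in the gas phase.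

The continuum models come next. With the polar medium, the barrier, counted from the separated molecules, rises by 1.6 kcal/mol on the way from the gas phase into a conductor-like polarizable continuum model of acetonitrile, at B3LYP-D3(BJ)/def2-SVP, in electronic energy; and the barrier, counted from the separated molecules, moves by 0.6 kcal/mol on the way from the gas phase into the SMD (solvation model based on density) continuum model of acetonitrile, at B3LYP-D3(BJ)/def2-SVP, in electronic energy: the two values count as about the same. With the other medium, the barrier, counted from the separated molecules, moves by 1.0 kcal/mol on the way from the gas phase into a conductor-like polarizable continuum model of toluene, at B3LYP-D3(BJ)/def2-SVP, in electronic energy: the two values count as about the same; and the barrier, counted from the separated molecules, moves by 0.1 kcal/mol on the way from the gas phase into the SMD (solvation model based on density) continuum model of toluene, at B3LYP-D3(BJ)/def2-SVP, in electronic energy: the two values count as about the same.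

Where does the step lead? The two sides show a -75.1 kcal/mol reaction energy in electronic energy between the separate, relaxed molecules of the two sides at ωB97M-V/def2-TZVP//B3LYP-D3(BJ)/def2-SVP in the gas phase. The path shows a -68.3 kcal/mol reaction energy in electronic energy between the minima at the two ends of the path at ωB97M-V/def2-TZVP//B3LYP-D3(BJ)/def2-SVP in the gas phase. The path also shows a -67.0 kcal/mol reaction energy in electronic energy between the minima at the two ends of the path at B3LYP-D3(BJ)/def2-SVP in the gas phase. The blind forecast of -55.0 kcal/mol for the reaction energy in electronic energy between the separate, relaxed molecules of the two sides at ωB97M-V/def2-TZVP//B3LYP-D3(BJ)/def2-SVP in the gas phase proved 20.1 kcal/mol too high.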